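Student: How high is the barrier when the ring of `C[C:8]1(N)CC(C)(O)[C:9]1(C)[OH:6]` opens to `CC(=O)C(C)(O)CC(C)N`, and what does the saddle point look like?

Tutor: Let us begin as somebody would who has only the two drawings. The forecaster thought at once of a ring opening in which a hydrogen changes places. The drawn ring has four members. H6 sits on O6, O6 sits on C9, and C9 is joined to C8, the ring carbon that bears a methyl and an amino group. In the product the former H6 is found on C8, the link between C8 and C9 is gone, and C9 carries a carbonyl oxygen. With labels the step is `CC1(O)C[C:8](C)(N)[C:9]1(C)[OH:6]>>CC(O)(C[CH:8](C)N)[C:9](C)=[O:6]`.

The forecaster reasoned that the hydrogen has to travel between two atoms that are both attached to C9. It expected the resulting four-centre arrangement to align the orbitals poorly and to be costly. The forecaster thought that opening the small ring would give some of that cost back. It also reasoned that C8 would take up negative charge on the way, and that the nitrogen lone pair on the same carbon would oppose this. The forecaster concluded that the amino group would give no help and might add to the cost. Its expected barrier was one above usual pericyclic values. For the geometry, the forecaster pictured the hydrogen roughly midway in its flight, and it expected a central transition state.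

Now to the computed saddle point, where the reacting atoms form a ring of four atoms. Start with the hydrogen and its old partner. The optimised reactant has an O6-H6 distance of 0.97 Å at the reactant end of the path, and the saddle point has an O6-H6 distance of 1.31 Å at the transition state. On this length, the forecast of 1.25 Å for O6-H6 came out 0.06 Å too short, which counts as a hit. Toward its new partner the hydrogen shows a C8-H6 distance of 1.54 Å, on the way to a C8-H6 distance of 1.11 Å at the product end of the path. The blind forecast of 1.45 Å for C8-H6 at the transition state came out 0.09 Å too short, which counts as a hit. The ring bond goes from a C8-C9 distance of 1.58 Å at the reactant end of the path to a C8-C9 distance of 1.99 Å at the transition state.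

How far have the bonds come? A word on the measure: the charges are IAO charges and the bond orders are of Wiberg's kind, in the IAO basis, at B3LYP-D3(BJ)/def2-SVP. By that measure O6-H6 has made 68% of its change in bond order at the transition state, and C8-C9 has made 54% of its change in bond order. For the new bond, C8-H6 has made 20% of its change in bond order. On average the three forming and breaking bonds stand at 47% of their change in bond order. As to where the saddle point lies on the path, the blind forecast that the transition state would be central holds: the transition state is central.

That leaves your question about the height. The convention is this: unless something else is named, an energy here is an electronic energy at ωB97M-V/def2-TZVP on geometries from B3LYP-D3(BJ)/def2-SVP in the gas phase, and a barrier is counted from the minimum at the reactant end of the path. The product end lies at a reaction energy in electronic energy between the minima at the two ends of the path at ωB97M-V/def2-TZVP//B3LYP-D3(BJ)/def2-SVP in the gas phase that comes to -8.1 kcal/mol. For the climb the calculation finds a barrier of 74.6 kcal/mol in electronic energy above the minimum at the reactant end of the path at ωB97M-V/def2-TZVP//B3LYP-D3(BJ)/def2-SVP in the gas phase. Regarding that height, the blind forecast of 60.0 kcal/mol for the barrier in electronic energy above the minimum at the reactant end of the path at ωB97M-V/def2-TZVP//B3LYP-D3(BJ)/def2-SVP in the gas phase came out 14.6 kcal/mol too low.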